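Notes to self, starting at the reactant end, where every bond is still as drawn. The two partners are `C/[CH:6]=[NH+:1]\[CH2-:9]` and `N[CH2:4]O`. The first carries a formally negative methylene carbon, C9, on a formally positive nitrogen, N1, and N1 is doubly bonded to C6, which holds a methyl group. The second is a single carbon, C4, bearing an amino group, a hydroxyl group and the hydrogen H4. The product is `C[CH2:6][NH:1][CH2:9][CH:4](N)O`.

Reading the two sides against each other gives the bookkeeping. C4-C9 forms. C6-H4 forms. C4-H4 breaks. C6-N1 drops to a single bond. So H4 leaves C4 and ends on C6, while C4 becomes attached to C9, and the formal charges on N1 and C9 are gone in the product.

Questions to carry along the path. Where does the transition state lie? How far has each changing bond come there? How high is the top? Do the bonds change in separate phases?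

Conventions, so that I can read this again in a year: bond orders are Wiberg bond orders in the IAO basis and charges are IAO charges. Also, energies are given in electronic energy at B3LYP-D3(BJ)/def2-SVP in the gas phase, unless something else is named, and a barrier is counted from the complex of the two partners.

On the last question, along the path the bonds change in one stage.

Now walk the path. The thing to watch at the first stop is H4, sitting between C4 and C6, and the gap between C4 and C9. In the calculation, 25% into the stretch of the path in which the bonds change, the electronic energy at B3LYP-D3(BJ)/def2-SVP in the gas phase stands at 39.9 kcal/mol above the complex of the two partners; C4-C9 is 2.67 Å long (bond order 0.24), C6-H4 is 1.39 Å long (0.43), C4-H4 is 1.41 Å long (0.51). Check the two distances to H4 against each other, and then against the carbon-carbon distance.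

As for the position of the top, the transition state lies at 29% of the stretch of the path in which the bonds change. Judging the bonds there, at the transition state, C6-H4 is further along than C4-C9, and C4-H4 is further along than C4-C9 at the transition state. For the overall character, judged by how far the bond changes have come, the transition state is central.

The midpoints of the individual bonds can be noted too. For the hydrogen, C6-H4 reaches half of its change at 26% of the stretch of the path in which the bonds change, and C4-H4 reaches half of its change at 26% of that stretch. For the carbon-carbon bond, C4-C9 reaches half of its change at 40% of that stretch.

Next stop is beyond the top. What to look at now: where H4 stands relative to C6 and to C4, and what the distance from C4 to C9 has become. At this stop, 49% into the stretch of the path in which the bonds change, the electronic energy at B3LYP-D3(BJ)/def2-SVP in the gas phase stands at 34.8 kcal/mol above the complex of the two partners; C4-C9 is 2.51 Å long (bond order 0.55), C6-H4 is 1.13 Å long (0.84), C4-H4 is 1.88 Å long (0.10). Compare each entry with the stop above, bond by bond, and note the energy as well.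

That leaves the height. The computed path has a barrier in electronic energy above the complex of the two partners at B3LYP-D3(BJ)/def2-SVP in the gas phase that comes to 41.4 kcal/mol. A single-point energy on the same geometries gives a barrier in electronic energy above the complex of the two partners at ωB97M-V/def2-TZVP//B3LYP-D3(BJ)/def2-SVP in the gas phase that comes to 44.0 kcal/mol.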